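The forecaster's first thought on seeing `c1c(c(O)[c:6]([cH:9][c:1]1[C@@H]1CC(c2ccc(Cl)cc2)=NN1C(=S)N)OC)Br.[CH3:5]>>BrC1C=[C:1]([C@@H]2CC(=NN2C(N)=S)c2ccc(Cl)cc2)[C@@H:9]([CH3:5])[C:6](C=1O)OC` was that the ring would pay for a new carbon-carbon bond with its aromatic character, and that the step should release energy. The drawing shows an addition of a small carbon radical to a ring carbon of a six-membered aromatic ring.

In the drawn reactants, C9 carries hydrogen and sits between C6, which bears the methoxy group, and C1, which bears a five-membered ring with two nitrogens. The six-membered ring also carries a hydroxy group and a bromine atom. The bond C9-C5 forms, and C6-C9 and C9-C1 each drop to a single bond. In the product, C9 carries both hydrogen and the methyl group, and the radical centre is drawn on C6.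

The forecaster reasoned that attack at C9 would place the unpaired spin on C6, on C1 and on the bromine-bearing carbon. It reasoned that the substituents at those positions should each stabilise the spin a little and bring the electronic barrier slightly below that of plain benzene. The forecaster expected the methyl radical to be nearly neutral, so the ring should bring no large polar acceleration. The flanking substituents should add a small penalty to the approach, and the ring on C1 could rotate aside. The forecaster judged that the cost of joining two species at the standard state should dominate the free-energy barrier. It reasoned that lost translational and rotational freedom should outweigh the new soft modes. The forecaster expected an early transition state resembling the reactants, and it reasoned that the forming C9-C5 bond should remain long there.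

For the calculation itself, barriers count from the separate molecules, in gas-phase free energy (298 K, 1 atm, low modes treated after Grimme). Behind the coordinates and energies stands OrbMol v2, which is a neural network potential.

The calculation puts the step at a barrier of 18.4 kcal/mol. The blind forecast of 16.5 kcal/mol for the barrier proved 1.9 kcal/mol too low. The overall step comes to a reaction energy of -4.5 kcal/mol, between the separated, relaxed molecules of both sides. The barrier comes from a single initial conformer.

Computed lengths for the ring bonds at C9 begin with C6-C9 measuring 1.38 Å in the path's first minimum and C9-C1 at 1.39 Å at the path's start. Next stand C6-C9 at 1.41 Å at the saddle point and C9-C1 at 1.42 Å at the saddle point. Then come C6-C9 at 1.49 Å in the path's last minimum and C9-C1 at 1.50 Å at the product end.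

For the new bond, the optimised structures give C9-C5 measuring 1.55 Å in the path's last minimum and C9-C5 at 2.18 Å at the transition state. The guess of 2.28 Å for C9-C5 ended up 0.10 Å too long. The potential imitates ωB97M-V/def2-TZVPD. A correction fitted to DFT on related steps raised the energy of the separated reactants by four tenths of a kcal/mol.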